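`C[C:5]#[CH:7].CC(C)[S:8][OH:6]>>CC(C)[S@:8](/[CH:7]=[CH:5]/C)=[O:6]`

`C[C:5]#[CH:7].C1CC1[S:8][OH:6]>>C/[CH:5]=[CH:7]/[S@:8](C1CC1)=[O:6]`

The pair shown is made of two reactions of a single class: each time, from left to right as drawn, a syn addition of a sulfenic acid to an alkyne over five centres, giving the vinyl sulfoxide.

One change: the group on S8 is isopropyl in the isopropyl member and cyclopropyl in the cyclopropyl member. On the left of each reaction stand two molecules. One is the same alkyne in both, with the methyl group on C5 and a terminal hydrogen on C7. The other is the sulfenic acid, where S8 is bonded to its group and to O6, and O6 carries H6. On the right stands one molecule, the vinyl sulfoxide. The right-hand side has two bonds that the left-hand side lacks, C5-H6 and C7-S8. O6-H6 is gone. C5-C7 is drawn triple on the left and double on the right, and the sulfur-oxygen bond is drawn single on the left and double on the right. On each side the changed group sits on S8, an atom whose bonds change.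

A difference of 1.0 kcal/mol or less is too close to call; above that, the lower reaction energy is the more negative or less positive one; at neither level is a structure relaxed again: reactants and products stand as optimised at B3LYP-D3(BJ)/def2-SVP; the four reaction energies are electronic energies, computed for the gas phase; right-hand side less left-hand side, taken between the separate, relaxed molecules of the two sides: that is either member's reaction energy.

At B3LYP-D3(BJ)/def2-SVP the isopropyl member shows a reaction energy of -26.1 kcal/mol, the cyclopropyl member one of -26.3 kcal/mol: too close to call, the difference being 0.2 kcal/mol.

The isopropyl member's reaction energy at B3LYP-D3(BJ)/def2-TZVP amounts to -32.0 kcal/mol, the cyclopropyl member's to -30.7 kcal/mol, so that the isopropyl member lies 1.3 kcal/mol lower.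

The difference, the cyclopropyl member's reaction energy less the isopropyl member's, is itself a reaction energy: that of a formal exchange, the cyclopropyl member's reaction run forwards and the isopropyl member's run backwards.

Putting B3LYP-D3(BJ)/def2-TZVP in place of B3LYP-D3(BJ)/def2-SVP shifts the isopropyl member's reaction energy by -5.9 kcal/mol and the cyclopropyl member's by -4.4 kcal/mol; the difference reads -0.2 kcal/mol at B3LYP-D3(BJ)/def2-SVP and +1.3 kcal/mol at B3LYP-D3(BJ)/def2-TZVP and so changes by 1.5 kcal/mol.

Within the class (279 counted pairs from 200 reactions), 0.5 kcal/mol is the median size of a difference's change, 5.9 kcal/mol that of a reaction energy's shift; in eight pairs out of ten the change is 1.2 kcal/mol or less; of 191 pairs with a lower member at B3LYP-D3(BJ)/def2-SVP, that member is still the lower at B3LYP-D3(BJ)/def2-TZVP in 155, the other one in none, and the call is too close in 36; this pair is one of the pairs counted for the class.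

In the case of one more pair from this class, the difference at B3LYP-D3(BJ)/def2-SVP serves as the estimate at B3LYP-D3(BJ)/def2-TZVP, to within 1.2 kcal/mol eight times out of ten; of the 191 ranked pairs the ranking survives in 155; a difference changes by 0.5 kcal/mol in the median, a reaction energy on its own shifts by 5.9 kcal/mol: at least twice as much; the accuracy of either level is not what these counts test.

The rule, applied to this pair, misses by 1.5 kcal/mol, outside the 1.2 kcal/mol allowed; no ranking can be given at B3LYP-D3(BJ)/def2-SVP; at B3LYP-D3(BJ)/def2-TZVP the isopropyl member is the lower.

How often such an estimate holds was counted on some computed cases of the class; for further cases it may hold less often.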